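`CC(=O)/[CH:3]=[N+:1](/C)[O-:7].CC(=O)O[CH:5]=[CH2:4]`

Let us take this case slowly, starting from what has to happen to the bonds. C3-C4 forms and O7-C5 forms. C3-N1 drops to a single bond, and C4-C5 drops to a single bond as well. That is the whole list you can read from the drawings. Now let me put the drawings in front of you.

One partner is `CC(=O)/[CH:3]=[N+:1](/C)[O-:7]`. Look at where the labels sit. C3 is doubly bonded to N1, N1 carries a methyl group and a formal positive charge, and O7 on N1 carries the formal negative charge. C3 also bears an acetyl group. The other partner is `CC(=O)O[CH:5]=[CH2:4]`, where C4 is the methylene end of the alkene and C5 is the carbon that holds the acetoxy group. The product is `CC(=O)O[C@@H:5]1[O:7][N:1](C)[C@H:3](C(C)=O)[CH2:4]1`. Trace its ring with your finger: O7, N1, C3, C4, C5 and back to O7. The acetoxy group stays on C5 beside the ring oxygen, and the acetyl group stays on C3 beside the nitrogen.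

What does the arrangement at the saddle point look like? The reacting atoms form a ring of five atoms there, and the calculation has this path as exo, with the carbonyl of the acetyl group on C3 turned s-trans to the reacting C3-N1 double bond.

Now the questions, which I leave open for the moment. Where along the path does the transition state lie? How high is it? And where do the atoms of the two new bonds stand at the two ends of the stretch in which the bonds change?

Two conventions come in at this point. For the energies, the level is B3LYP-D3(BJ)/def2-SVP in the gas phase and the energies are given in electronic energy, unless something else is named; a barrier is counted from the complex of the two partners. And for the bookkeeping of bonds, by bond order is meant the Wiberg bond order in the IAO basis, by charge the IAO charge.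

Begin at the reactant end, and keep your eye on the two gaps, C3 to C4 and O7 to C5. In the computed path, 3% into the stretch of the path in which the bonds change, the electronic energy at B3LYP-D3(BJ)/def2-SVP in the gas phase stands at 8.2 kcal/mol above the complex of the two partners; C3-C4 is 2.75 Å long (bond order 0.05), O7-C5 is 2.53 Å long (0.06).

Next, where is the top? According to the calculation, the transition state comes at 47% of the stretch of the path in which the bonds change. How does that look if you count by the bonds themselves? Here judged by how far the bond changes have come, the transition state is early.

And how high is it? The climb comes out as an 18.1 kcal/mol barrier in electronic energy above the complex of the two partners at B3LYP-D3(BJ)/def2-SVP in the gas phase. On the same geometries a second method yields a 19.8 kcal/mol barrier in electronic energy above the complex of the two partners at ωB97M-V/def2-TZVP//B3LYP-D3(BJ)/def2-SVP in the gas phase.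

You will want to know how each new bond progresses. For the carbon-carbon bond, C3-C4 reaches half of its change at 52% of the stretch of the path in which the bonds change. For the oxygen-carbon bond, O7-C5 reaches half of its change at 60% of that stretch. As for the shape of the whole event, along the path the bonds change in one stage.

Finally go over the top and on to the product end. Look again at the same two pairs of atoms, now as members of the ring you traced in the product, and look at the energy. There, 98% into the stretch of the path in which the bonds change, the electronic energy at B3LYP-D3(BJ)/def2-SVP in the gas phase stands at 14.4 kcal/mol below the complex of the two partners; C3-C4 is 1.57 Å long (bond order 0.95), O7-C5 is 1.50 Å long (0.89).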